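What is the barrier of this nitrile oxide with this nitrile, and what margin do I keep on a further reaction of the same class?

Look at what sits on the reacting atoms in the drawing, `FC(F)(F)[C:6]#[N+:7][O-:8].CN(c1ccccc1)[C:9]#[N:2]>>CN(c1ccccc1)[c:9]1[o:8][n:7][c:6](C(F)(F)F)[n:2]1`.

The step drawn here, read from left to right, is a 1,3-dipolar cycloaddition of a nitrile oxide to a nitrile.

Take the left-hand molecule, `[O-:8][N+:7]#[C:6]C(F)(F)F`, to begin with. Its carbon C6 carries a trifluoromethyl group and is joined by a triple bond to N7. N7 bears a formal positive charge and is bonded to O8, which bears a formal negative charge. The three atoms C6, N7 and O8 make up the reacting unit of this molecule, with C6 and O8 as its two ends.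

The partner, `CN([C:9]#[N:2])c1ccccc1`, carries no formal charge. Its reacting unit is the cyano group: C9 joined by a triple bond to N2, and N2 bears nothing else. On its other side C9 is bonded to a nitrogen that carries a methyl group and a phenyl group. That nitrogen stands right next to the reacting atoms, and neither it nor the trifluoromethyl group has a bond that changes.

Now pair up the ends of the two units. The new bond C6-N2 forms between one pair, and the new bond O8-C9 forms between the other, so two bonds form. The triple bond C6-N7 drops to a double bond, and the triple bond N2-C9 drops to a double bond as well.

What is new in the product, `CN(c1ccccc1)[c:9]1[n:2][c:6](C(F)(F)F)[n:7][o:8]1`, is a ring that runs through O8, N7, C6, N2 and C9 and back to O8. On that ring C6 bears the trifluoromethyl group, C9 bears the nitrogen with its methyl and phenyl groups, and the formal charges on N7 and O8 are gone.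

Both barriers count from the separated molecules, at B3LYP-D3(BJ)/def2-SVP in the gas phase, with geometries and harmonic frequencies of that level; in this class two molecules meet at the saddle point.

Zero-point energy is what a molecule's vibrations keep at absolute zero; a barrier takes in its change from starting point to saddle point.

8.1 kcal/mol in electronic energy, 8.4 kcal/mol with zero-point energy: a correction of +0.3 kcal/mol.

56 reactions of the class are counted: their median correction is +0.7 kcal/mol, and four of five run from +0.4 kcal/mol to +1.2 kcal/mol.

Among these reactions a correction of +0.7 kcal/mol brought the electronic barrier to the one with zero-point energy, within a margin of 0.5 kcal/mol, in at least four cases in five.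

This reaction's own sum, 8.8 kcal/mol, misses the computed 8.4 kcal/mol by 0.4 kcal/mol: inside the margin.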